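Which bonds have to be made and broken in `Br[C:6]([CH:2]=[CH2:5])=[CH2:9].COC[C:1](C)=[S:3]>>COC[C@:1]1(C)[CH2:5][CH:2]=[C:6](Br)[CH2:9][S:3]1`? C5-C1 and C9-S3 are the two bonds that form. Nothing is broken outright. C5-C2 drops to a single bond, C6-C9 drops to a single bond, and C1-S3 drops to a single bond. C2-C6 rises to a double bond.

As drawn, from left to right, this step is a hetero-Diels-Alder reaction of a diene with a thiocarbonyl compound.

Which molecule brings which atoms? The diene `[CH2:5]=[CH:2][C:6](=[CH2:9])Br` supplies the chain C9, C6, C2, C5, whose ends C9 and C5 are methylene carbons. Bromine sits on the inner carbon C6, and a hydrogen sits on the inner carbon C2. The thiocarbonyl compound `COC[C:1](C)=[S:3]` supplies C1 and S3, joined by a double bond, and C1 carries a methyl group and a methoxymethyl group.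

What is new in the product? In `COC[C@:1]1(C)[CH2:5][CH:2]=[C:6](Br)[CH2:9][S:3]1`, C5-C1 and C9-S3 close a six-membered ring of five carbons and one sulfur. C1 now bears four single bonds, to S3, C5, the methyl group and the methoxymethyl group. The ring's one double bond lies between C2 and C6, with the bromine still on C6.

What shape does the saddle point take? There the reacting atoms form a ring of six atoms, and the methoxymethyl group makes it the exo form.

The class here is one where two molecules meet at the saddle point; the barriers stand above the separated molecules, and B3LYP-D3(BJ)/def2-SVP supplied energies, geometries and harmonic frequencies, for ideal gases at 298.15 K, 1 atm each. Three terms lead from the electronic barrier to the free energy of activation: zero-point energy, thermal enthalpy, and minus the temperature times the entropy, each as a change. This step shows 5.4 kcal/mol as electronic barrier and 20.6 kcal/mol in free energy, hence a correction of +15.2 kcal/mol. The entropy term alone comes to +14.2 kcal/mol: at the saddle point two molecules move as one unit, and free motion has turned into vibration. Four in five corrections among 148 counted steps of this class fall between +13.8 kcal/mol and +15.8 kcal/mol; the median is +14.7 kcal/mol; the step told here lies inside that range. The electronic barrier of a further step, raised by 14.7 kcal/mol, estimates the barrier in free energy; the margin, 1.1 kcal/mol, was enough for at least four in five counted steps. The rule's answer for this step is 20.1 kcal/mol, the calculated barrier 20.6 kcal/mol; they part by 0.5 kcal/mol: inside the margin. This step's electronic barrier is better taken from ωB97M-V/def2-TZVP, which on the same geometries gives 12.4 kcal/mol.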